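Methyl, methoxy and methoxycarbonyl groups sit on the reacting atoms of `COC(=O)[N-:2]/[N+:4](C)=[N:5]/C.CO[C:1]#[C:6]C>>COC(=O)[N:2]1[N:4](C)[N:5](C)[C:1](OC)=[C:6]1C`. As drawn, from left to right, this step is a 1,3-dipolar cycloaddition of an azimine to an alkyne. The azimine is an open chain of three nitrogens, with N4 in the middle and N2 and N5 at its ends. N2 carries the formal negative charge and the methoxycarbonyl group, so the negative end of the chain stands next to a carbon-oxygen double bond. N4 carries the formal positive charge and a methyl group, and it is joined to N2 by a single bond and to N5 by a double bond. N5 has a methyl group as its one substituent. The alkyne is also an open chain, and its triple bond C1-C6 has a different group at each end: C1 bears the methoxy group through its oxygen, and C6 bears a methyl group. Neither C1 nor C6 has a hydrogen. Two bonds form between the partners: N5-C1 joins the methyl-bearing end of the azimine to the carbon with the methoxy group, and N2-C6 joins the end with the methoxycarbonyl group to the carbon with the methyl group. In the same step N5-N4 drops to a single bond, and C1-C6 changes from a triple to a double bond. At the saddle point the reacting atoms N2, N4, N5, C1 and C6 form a ring of five atoms. The product is an uncharged five-membered ring of three nitrogens and two carbons, in which C1-C6 is the one double bond and each ring atom still bears its original group. Electronic energies in the gas phase, barriers from the separated molecules; both levels on geometries from B3LYP-D3(BJ)/def2-SVP. Between B3LYP/def2-SVP and B3LYP-D3(BJ)/def2-SVP this step's barrier moves by -9.7 kcal/mol: from 16.1 kcal/mol to 6.4 kcal/mol. The 255 steps of its class computed alike show -8.8 kcal/mol in the median for that change, eight of ten between -10.2 kcal/mol and -7.4 kcal/mol: this step lies inside that span. For a next step of this class computed alike: add the class's median to the barrier at B3LYP/def2-SVP and allow for 1.4 kcal/mol: so near the sum came to the barrier at B3LYP-D3(BJ)/def2-SVP in eight of ten or more of these steps. On this step itself 16.1 kcal/mol with the median added gives 7.3 kcal/mol, 0.9 kcal/mol from the 6.4 kcal/mol at B3LYP-D3(BJ)/def2-SVP: within that allowance.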